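Start with what is on the drawing. In `CC(C)/[CH:9]=[S+:6]/[O-:7]` C9 carries an isopropyl group and one hydrogen and is double-bonded to S6, a sulfur with a formal plus charge; O7 sits on S6 with a formal minus charge. In `Fc1cccc([C:4]#[CH:3])c1` the triple bond runs between C3, which bears a hydrogen, and C4, which bears the phenyl ring with its meta fluorine. The ends of one partner are C9 and O7, the ends of the other are C3 and C4, and they can be joined in two ways.

The substituted carbon here is C4. The substituted carbon at carbon path is `CC(C)/[CH:9]=[S+:6]/[O-:7].Fc1cccc([C:4]#[CH:3])c1>>CC(C)[C@@H:9]1[S:6][O:7][CH:3]=[C:4]1c1cccc(F)c1`: C9-C4 forms and O7-C3 forms, giving `CC(C)[C@@H:9]1[S:6][O:7][CH:3]=[C:4]1c1cccc(F)c1`. The substituted carbon at oxygen path swaps the pairing: C9-C3 forms and O7-C4 forms, giving `CC(C)[C@@H:9]1[CH:3]=[C:4](c2cccc(F)c2)[O:7][S:6]1`. Each product is a five-membered ring of C9, S6, O7 and the two alkyne carbons. On both paths C9-S6 drops to a single bond, and the triple bond ends as the ring's double bond.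

From the structures alone, which pairing should come more easily? The forecaster reasoned that C3 would carry the larger coefficient in the alkyne's donor orbital. It reasoned that C4 would be best able to bear positive character with help from the aryl ring. The forecaster argued that both effects would send C3 toward C9 and C4 toward O7. It argued that C9 with its branched isopropyl group would pair best with bare C3 and that the oxygen end would tolerate the aryl-bearing carbon easily. The forecaster expected that the substituted carbon at oxygen path would have the lower barrier.

What follows is electronic energy at ωB97M-V/def2-TZVP on geometries from B3LYP-D3(BJ)/def2-SVP in the gas phase wherever nothing else is named, with each barrier counted from the separated molecules. On the barriers, the blind forecast that the substituted carbon at oxygen path would have the lower barrier does not hold: the barrier in electronic energy above the separated molecules at ωB97M-V/def2-TZVP//B3LYP-D3(BJ)/def2-SVP in the gas phase on the substituted carbon at carbon path, 20.7 kcal/mol, and that on the substituted carbon at oxygen path, 20.8 kcal/mol, are about the same.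

What do the two transition states look like? By bond order is meant the Wiberg bond order in the IAO basis, by charge the IAO charge, at B3LYP-D3(BJ)/def2-SVP. In both, the reacting atoms form a ring of five atoms. C9-C4 has made 27% of its change in bond order at the transition state of the substituted carbon at carbon path, and O7-C3 has made 35% of its change in bond order. On the other path, C9-C3 has made 41% of its change in bond order at the transition state of the substituted carbon at oxygen path, and O7-C4 has made 16% of its change in bond order. C9-C3 is further along than O7-C4 at the transition state of the substituted carbon at oxygen path. As for the position on the path, the transition state is early in both paths.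

Now the two barriers side by side. The barrier in electronic energy above the separated molecules at ωB97M-V/def2-TZVP//B3LYP-D3(BJ)/def2-SVP in the gas phase of the substituted carbon at oxygen path and that of the substituted carbon at carbon path lie 0.1 kcal/mol apart, which counts as about the same. The substituted carbon at carbon path and the substituted carbon at oxygen path lie too close to name a winner.

Next, the charges at the two saddle points, atom by atom. At the carbon of the sulfur partner, the charge on C9 at the transition state of the substituted carbon at carbon path, -0.26 e, and that at the transition state of the substituted carbon at oxygen path, -0.27 e, are about the same. At the oxygen, the charge on O7 at the transition state of the substituted carbon at oxygen path, -0.74 e, is more negative than that at the transition state of the substituted carbon at carbon path, -0.66 e. On the alkyne side of the one path there is C4 with a charge of -0.10 e at the transition state of the substituted carbon at carbon path, next to C3 with a charge of -0.09 e. The other path has C3 with a charge of -0.23 e at the transition state of the substituted carbon at oxygen path, next to C4 with a charge of 0.03 e.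

Comparing the two ring products, the reaction energy in electronic energy between the separate, relaxed molecules of the two sides at ωB97M-V/def2-TZVP//B3LYP-D3(BJ)/def2-SVP in the gas phase on the substituted carbon at oxygen path, -54.3 kcal/mol, is lower than that on the substituted carbon at carbon path, -52.9 kcal/mol. As a check on the barriers, the barrier in electronic energy above the separated molecules at B3LYP-D3(BJ)/def2-SVP in the gas phase on the substituted carbon at carbon path, 9.4 kcal/mol, and that on the substituted carbon at oxygen path, 9.8 kcal/mol, are about the same.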